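`[CH2:8]=[NH+:6][CH2-:3].C[C:4]#[C:5]c1ccccc1`

Step notes, groups at the reacting atoms to begin with. On the alkyne, C4 carries a methyl group and C5 a phenyl ring; on the ylide, C3 and C8 are methylene ends, both attached to N6, which carries one hydrogen. The reaction as drawn: `[CH2:8]=[NH+:6][CH2-:3].C[C:4]#[C:5]c1ccccc1>>C[C:4]1=[C:5](c2ccccc2)[CH2:3][NH:6][CH2:8]1`. The step drawn here, read from left to right, is a 1,3-dipolar cycloaddition of an azomethine ylide to an alkyne. The left side has two molecules. The ylide is a chain of three heavy atoms: C8 is doubly bonded to N6, and N6 is singly bonded to C3. Its formal charges are plus on N6 and minus on C3, which makes the molecule neutral overall. Its partner is a neutral alkyne with the triple bond between C4 and C5, and neither of those carbons bears a hydrogen. The right side has one molecule, a five-membered ring of one nitrogen and four carbons, running N6, C3, C5, C4, C8 and back to N6, with no formal charge on any atom. Two bonds are new: C8-C4 forms at one alkyne carbon and C3-C5 forms at the other. C8-N6 drops to a single bond. C4-C5 drops to a double bond, the one double bond of the ring. No pair of atoms loses its bond altogether. All energies are electronic energies in the gas phase; reaction energies are differences between the separate, relaxed molecules of the two sides; one set of geometries, optimised at B3LYP-D3(BJ)/def2-SVP, serves both levels. This step's reaction energy reads -71.5 kcal/mol at B3LYP/def2-SVP and -79.6 kcal/mol at B3LYP-D3(BJ)/def2-SVP; the shift is -8.1 kcal/mol. For this class (482 counted steps), the median shift is -7.4 kcal/mol and eight of ten fall between -9.2 kcal/mol and -6.0 kcal/mol; this step, one of those counted, lies inside that span. For a further step of this class, the estimate of the reaction energy at B3LYP-D3(BJ)/def2-SVP is the value at B3LYP/def2-SVP less 7.4 kcal/mol, usually to within 1.8 kcal/mol, that span's farthest reach from its median; it is the shift's spread that the margin measures: how near either level comes to the true value is another matter. On this step: -71.5 kcal/mol less 7.4 kcal/mol gives -78.9 kcal/mol, against -79.6 kcal/mol at B3LYP-D3(BJ)/def2-SVP; the two values lie 0.7 kcal/mol apart, inside the margin.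

How often such an estimate holds was counted on some computed cases of the class; for further cases it may hold less often.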